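Of the bonds that change in this step, which one moves first? Let us put the whole thing on the board: `N#Cc1ccc([C:4]#[C:5][CH2:3][B:6]2OCCO2)cc1.[CH2:9]=[O:1]>>N#Cc1ccc([C:4](=[C:5]=[CH2:3])[CH2:9][O:1][B:6]2OCCO2)cc1`. The step drawn here, read from left to right, is a propargylboration of an aldehyde, in which the far end of the triple bond takes the carbonyl carbon over a ring of six. Partner A is `N#Cc1ccc([C:4]#[C:5][CH2:3][B:6]2OCCO2)cc1`, which bears C3, C4, C5 and B6, and partner B is `[CH2:9]=[O:1]`, which bears O1 and C9.

We read the left side atom by atom. C4 carries the benzene ring, with the cyano group para to it, and a triple bond ties C4 to C5. C5 is joined to the methylene carbon C3, and C3 holds B6, which also bears the two oxygens of its ring. Across from all this sits partner B, with O1 double-bonded to C9. On the right side, C9 stands on C4, O1 stands on B6, and C3 is a methylene end with no boron on it.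

Two bonds form, C4-C9 and B6-O1, and one breaks, C3-B6. C5-C3 rises to a double bond, O1-C9 drops to a single bond, and C4-C5 is drawn triple on the left and double on the right.

That leaves us with some open questions. How far has each of the three drawn bonds come at the saddle point? Does the boron-oxygen bond run ahead of the new carbon-carbon bond, or do they keep pace? Which partner hands over electrons, and how high is the climb?

Before we speak of progress, a word on terms: by bond order is meant the Wiberg bond order in the IAO basis, by charge the IAO charge, at B3LYP-D3(BJ)/def2-SVP. At the transition state C9, C4, C5, C3, B6 and O1 form a ring of six atoms. The optimised structure has C4-C9 at 2.19 Å and B6-O1 at 1.53 Å and C3-B6 at 1.76 Å at the transition state. The bond that breaks starts from a C3-B6 distance of 1.59 Å at the reactant end of the path. The new bonds finish with a C4-C9 distance of 1.52 Å at the product end of the path and a B6-O1 distance of 1.35 Å.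

Now for the progress of each bond. In the calculation, B6-O1 has covered 64% of the way to its product bond order at the transition state. For the other two bonds, C4-C9 has covered 30% of the way to its product bond order, and C3-B6 has covered 31% of the way to its product bond order. The bond order of C4-C9 at the transition state, 0.30, is smaller than that of B6-O1, 0.72. As for the sequence, along the path B6-O1 changes before C4-C9, and along the path C4-C9 and C3-B6 change together. Along the path the bonds change in one stage. On average the three forming and breaking bonds stand at 42% of their change in bond order at the transition state, and this is a central transition state.

Which partner gives electrons? Partner B has given up 0.10 e of charge at the transition state, and partner A has taken up 0.10 e of charge at the transition state. O1 is the atom that meets boron, and we set a charge of -0.37 e on O1 at the reactant end of the path beside a charge of -0.29 e on O1 at the transition state. What separates the frontier orbitals in each direction? We find a gap of 5.3 eV from the HOMO of partner A to the LUMO of partner B at B3LYP-D3(BJ)/def2-SVP and a gap of 5.5 eV from the HOMO of partner B to the LUMO of partner A at B3LYP-D3(BJ)/def2-SVP.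

Now we turn to energies. Unless something else is named, an energy here is a free energy (harmonic, 1 M) at ωB97M-V/def2-TZVP on geometries from B3LYP-D3(BJ)/def2-SVP in the gas phase and a barrier is counted from the separated molecules. What does it cost to bend each partner into shape? The electronic distortion energy of partner B at B3LYP-D3(BJ)/def2-SVP in the gas phase, 8.4 kcal/mol, is smaller than that of partner A, 41.7 kcal/mol. Against that cost stands an electronic interaction energy of -50.0 kcal/mol between the two distorted partners at the transition state at B3LYP-D3(BJ)/def2-SVP in the gas phase.

How high is the climb? The calculation gives an 18.8 kcal/mol barrier in free energy (harmonic, 1 M) above the separated molecules at ωB97M-V/def2-TZVP//B3LYP-D3(BJ)/def2-SVP in the gas phase. And where does the step end? It closes with a reaction energy of -30.3 kcal/mol in free energy (harmonic, 1 M) between the separate, relaxed molecules of the two sides at ωB97M-V/def2-TZVP//B3LYP-D3(BJ)/def2-SVP in the gas phase.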